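`[N-:3]=[N+:7]=[O:2].O=C1N(C2CC2)C(=O)[CH:6]=[CH:1]1`

Let us put the bonds on the board. Two have to be made: O2-C1 forms, and N3-C6 forms. None has to be cut outright. The partners are `[N-:3]=[N+:7]=[O:2]`, a chain of three atoms with O2 at one end, N3 at the other end and N7 in the middle, and `O=C1N(C2CC2)C(=O)[CH:6]=[CH:1]1`, a cyclic imide that carries a cyclopropyl group on its nitrogen and holds the C1-C6 double bond between its two carbonyl carbons. As drawn, C1-C6 drops to a single bond on the way to `O=C1N(C2CC2)C(=O)[C@H:6]2[N:3]=[N:7][O:2][C@@H:1]12`, and O2-N7 drops to a single bond as well. The product has a new ring fused to the imide ring along C1-C6.

At the saddle point the reacting atoms O2, N7, N3, C6 and C1 form a ring of five atoms. We have one set of geometries, the saddle point and the minima on both sides, and every other level is a single point on those.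

What is open, then? How high is the climb from the two separate molecules to this saddle point? And by how much does that number move when we keep the geometries and change the level?

Before any energy goes on the board we fix our convention: what follows is electronic energy at B3LYP-D3(BJ)/def2-SVP in the gas phase wherever nothing else is named, with each barrier counted from the separated molecules.

We take the shifts ahead of the absolute values, one level at a time. As the calculation has it, set against B3LYP-D3(BJ)/def2-SVP, ωB97M-V/def2-SVP//B3LYP-D3(BJ)/def2-SVP raises the barrier, counted from the separated molecules, by 1.5 kcal/mol, both in electronic energy in the gas phase. Going on to the other level, the calculation finds that, set against B3LYP-D3(BJ)/def2-SVP, ωB97X-D/def2-SVP//B3LYP-D3(BJ)/def2-SVP raises the barrier, counted from the separated molecules, by 4.3 kcal/mol, both in electronic energy in the gas phase.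

Now the barriers themselves, in the same order of levels. The calculation gives a barrier of 24.3 kcal/mol in electronic energy above the separated molecules at B3LYP-D3(BJ)/def2-SVP in the gas phase. Next to it we write what the calculation gives as a barrier of 25.8 kcal/mol in electronic energy above the separated molecules at ωB97M-V/def2-SVP//B3LYP-D3(BJ)/def2-SVP in the gas phase. The third entry from the calculation is a barrier of 28.6 kcal/mol in electronic energy above the separated molecules at ωB97X-D/def2-SVP//B3LYP-D3(BJ)/def2-SVP in the gas phase.

What does each level make of the reaction energy? On the geometry's own level the calculation yields a -3.2 kcal/mol reaction energy in electronic energy between the separate, relaxed molecules of the two sides at B3LYP-D3(BJ)/def2-SVP in the gas phase. Beside it the calculation puts a -10.8 kcal/mol reaction energy in electronic energy between the separate, relaxed molecules of the two sides at ωB97M-V/def2-SVP//B3LYP-D3(BJ)/def2-SVP in the gas phase. The remaining entry from the calculation is a -7.0 kcal/mol reaction energy in electronic energy between the separate, relaxed molecules of the two sides at ωB97X-D/def2-SVP//B3LYP-D3(BJ)/def2-SVP in the gas phase.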